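`COC(=O)C[Se:1]C.CC(C)[C:9](=[O:7])[O:8][OH:5]`

Two bonds must form, Se1-O5 and H5-O7, and two must break, O5-H5 and O5-O8. The reaction as drawn is `COC(=O)C[Se:1]C.CC(C)[C:9](=[O:7])[O:8][OH:5]>>COC(=O)C[Se@:1](C)=[O:5].CC(C)[C:9]([OH:7])=[O:8]`. The step drawn here, read from left to right, is an oxidation of a selenide to the selenoxide by a peracid. In the selenide on the left, Se1 carries a methyl group and a methylene group that bears the methyl ester. In the peracid, C9 carries an isopropyl group, a double bond to O7 and a single bond to O8, and the chain runs on from O8 to O5 and from O5 to H5. On the right-hand side, O5 stands on Se1 and the former H5 stands on O7. C9-O7 drops to a single bond, and O8-C9 rises to a double bond. O5 therefore exchanges both of its neighbours, O8 and H5, for Se1. The ester group and the isopropyl group appear on the right-hand side as they stand on the left.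

Following these changes along the path calls for energies and bond orders. Unless the sentence names something else, read every energy as electronic energy at B3LYP-D3(BJ)/def2-SVP in the gas phase and every barrier as measured from the complex of the two partners. Bond orders are Wiberg bond orders in the IAO basis. The atoms to look at are Se1, O5, O8, H5 and O7. 26% of the way along the stretch of the path in which the bonds change, the electronic energy at B3LYP-D3(BJ)/def2-SVP in the gas phase lies 10.1 kcal/mol above the complex of the two partners; Se1-O5 measures 2.35 Å (bond order 0.33), H5-O7 measures 1.74 Å (0.11), O5-H5 measures 0.99 Å (0.75), O5-O8 measures 1.72 Å (0.62).

Where does the transition state lie? The transition state comes at 33% of the stretch of the path in which the bonds change. How high is the barrier at the transition state? The calculation finds a 10.4 kcal/mol barrier above the complex of the two partners, in electronic energy at B3LYP-D3(BJ)/def2-SVP in the gas phase. Beside it stands a 20.7 kcal/mol barrier above the complex of the two partners, in electronic energy at ωB97M-V/def2-TZVP//B3LYP-D3(BJ)/def2-SVP in the gas phase.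

How far have the bonds come at that point? Judged by how far the bond changes have come at the transition state, 23% on average (under 40% early, over 60% late), the transition state is early; the per cent of the stretch says where it lies on the way, which is another measure. And which of the bonds at O5 lead there? At the transition state, O5-O8 is further along than O5-H5, and at the transition state, Se1-O5 is further along than O5-H5.

Do the bonds change together or one after the other? Along the path O5-H5 lags behind O5-O8, and along the path H5-O7 lags behind Se1-O5. What of the two bonds at H5? Along the path H5-O7 and O5-H5 change together. The path has a single stage. At which points of the stretch do the four bonds pass their midpoints? O5-O8 is half changed at 37% of the stretch of the path in which the bonds change, and Se1-O5 is half changed at 49% of that stretch. H5-O7 is half changed at 90% of that stretch, and O5-H5 is half changed at 91% of that stretch.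

The bonds to read next are O5-H5 and H5-O7, along with Se1-O5 and O5-O8. 99% of the way along the stretch of the path in which the bonds change, the electronic energy at B3LYP-D3(BJ)/def2-SVP in the gas phase lies 11.8 kcal/mol below the complex of the two partners; Se1-O5 measures 1.77 Å (bond order 1.05), H5-O7 measures 1.07 Å (0.62), O5-H5 measures 1.48 Å (0.24), O5-O8 measures 2.37 Å (0.03). The path goes on beyond the point at 99% of that stretch: the energy there is still 25.4 kcal/mol above the minimum at the product end of the path. The calculation gives a reaction energy that comes to -37.2 kcal/mol between the minima at the two ends of the path, in electronic energy at B3LYP-D3(BJ)/def2-SVP in the gas phase.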